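`O=[C:5]=[CH:8]Br.C1C[CH:9]=[CH:4]1>>O=[C:5]1[C@H:8](Br)[C@@H:9]2CC[C@H:4]12`

On the way to the transition state, does the charge of the central carbon of the ketene, the one between the oxygen and the bromine-bearing carbon, change toward negative by the largest amount among the reacting carbons?

As drawn, a bromoketene meets the double bond of cyclobutene and a cyclobutanone closes, joined along one edge to the ring that was already there. Two bonds form, C8-C9 and C5-C4. In the calculation at the reactant end of the path the two partners lie side by side in one complex.

Atom by atom, the IAO charge, at B3LYP-D3(BJ)/def2-SVP, in e at the reactant end of the path, then at the transition state, then at the product end: C8 -0.43, -0.36, -0.21; C5 0.43, 0.31, 0.38; C4 -0.15, -0.14, -0.17; C9 -0.14, -0.01, -0.11.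

C5 is the carbonyl carbon of the ketene, held between the oxygen and the carbon that bears bromine, and the largest shift toward negative charge among the labelled atoms on the way to the transition state is C5's: 0.12 e. C9 is the alkene carbon of cyclobutene that ends up next to the bromine-bearing carbon in the new ring, and on the way to the transition state C9 has become more positive by 0.13 e: the largest such shift among the labelled atoms.

The Wiberg bond orders (IAO basis, at B3LYP-D3(BJ)/def2-SVP) of the bonds that change, again at the reactant end of the path, the transition state and the product end: C8-C9 0.00, 0.20, 0.98; C5-C4 0.00, 0.61, 0.94; C8-C5 1.70, 1.42, 0.94; C4-C9 1.90, 1.28, 0.96.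

C5-C4 ties the carbonyl carbon to one alkene carbon, C8-C9 ties the bromine-bearing carbon to the other, and at the transition state C5-C4, which forms, has gone through 65% of its change in bond order, the most among the bonds that form or break, and C8-C9, which forms, through 20%, the least.

A synchronicity of 1 would mean that the bonds that form or break (C8-C9 and C5-C4) have all gone through the same share of their change in bond order at the transition state; it is 0.47, and the bonds that only change their order are not counted in it.

Added up over the changing bonds that end at one atom, the Wiberg orders at the reactant end of the path, at the transition state and at the product end come to: C5 (C5-C4 and C8-C5): 1.70, 2.03, 1.88, highest at the transition state; C9 (C8-C9 and C4-C9): 1.90, 1.48, 1.94, lowest at the transition state.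

For the bromoketene and cyclobutene to reach the saddle point of this ring closure, the calculation finds a barrier in electronic energy above the separated molecules at ωB97M-V/def2-TZVP//B3LYP-D3(BJ)/def2-SVP in the gas phase that comes to 28.4 kcal/mol.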